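`COc1ccc([C:6]([N-:9][N+:2]#[C:5]C)=[O:8])cc1`

Which bonds change in this step between which atoms, what does the calculation give for its barrier, and what is there to allow for on a next step of its class?

As drawn, a methyl group sits on C5, while a phenyl ring with a methoxy group in the para position sits on C6, and C6 also carries O8 as a carbonyl oxygen: `COc1ccc([C:6]([N-:9][N+:2]#[C:5]C)=[O:8])cc1>>COc1ccc(-[c:6]2[n:9][n:2][c:5](C)[o:8]2)cc1`. The step drawn here, read from left to right, is a ring closure of an N-acyl nitrile imine to a 1,3,4-oxadiazole.

The labelled atoms of the reactant form an open chain, in the order C5, N2, N9, C6, O8. C5 is joined to N2 by a triple bond, and it has no neighbour beyond N2 and the methyl carbon. N2 carries a formal positive charge and N9 a formal negative charge. The two nitrogens are joined by a single bond, and N9 bears no hydrogen. N9 is joined to C6 by a single bond, and C6 is joined to O8 by a double bond. O8 has no other neighbour, which leaves C5 and O8 as the two ends of the chain. The phenyl ring is joined to C6 by a bond drawn single on both sides of the reaction. No hydrogen moves, and reactant and product hold the same atoms.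

One new bond forms: C5-O8 closes between the two ends of the chain. N9-C6 rises to a double bond. C6-O8 drops to a single bond. C5-N2 drops from a triple bond to a double bond.

The product has a new five-membered ring of O8, C5, N2, N9 and C6, with both formal charges gone, and O8 now bears two carbons.

The geometries come from B3LYP-D3(BJ)/def2-SVP; the barriers, electronic energies in the gas phase, count from the reactant at its lowest located minimum. This step's barrier reads 6.9 kcal/mol at B3LYP-D3(BJ)/def2-SVP and 5.0 kcal/mol at ωB97M-V/def2-TZVP, a move by -1.9 kcal/mol. The 97 steps of its class computed alike show -1.6 kcal/mol in the median for that change, eight of ten between -2.3 kcal/mol and -1.4 kcal/mol: this step lies inside that span. What to allow for on a next step of this class computed alike: 0.7 kcal/mol around the barrier at B3LYP-D3(BJ)/def2-SVP with the class's median added, as in eight of ten or more of these steps. This step's own sum, 5.3 kcal/mol, misses its barrier at ωB97M-V/def2-TZVP by 0.3 kcal/mol: within the allowance; with nothing added the two barriers lie 1.9 kcal/mol apart; this step is itself among the 97 steps counted.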